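In the reaction `CC(C)/[CH:3]=[S+:5]/[O-:4].CNC(=O)[CH:6]=[CH2:8]>>CNC(=O)[C@@H:6]1[C@@H:3](C(C)C)[S:5][O:4][CH2:8]1`, an isopropyl group and one hydrogen sit on C3, which is drawn doubly bonded to S5, and S5 in turn carries O4. The formal charges stand on this chain: plus on S5, minus on O4. The three atoms C3, S5 and O4 lie in a row, so the chain offers two ends, a carbon and an oxygen. The other reactant offers the carbon-carbon double bond between C6 and C8. C6 bears the amide group, joined through its carbonyl carbon, and the amide nitrogen carries a methyl group; C8 is a bare methylene end. Two pairings of these ends can be drawn, and the product shows one of them: C3 is joined to C6, and O4 is joined to C8. A ring of five atoms closes in the product, running C3, S5, O4, C8, C6. Two bonds form: C3-C6 and O4-C8. C3-S5 drops to a single bond, and C6-C8 drops to a single bond. The product is drawn with no formal charges, and S5 is bonded to C3 and O4. The isopropyl group on C3 and the amide group on C6 thus stand on neighbouring ring carbons, while O4 is attached to the methylene carbon C8. C3 and C6 are stereocentres in the product as drawn. The saddle point between these structures is exo, with the amide carbonyl group s-trans to the C6-C8 double bond, and at it the reacting atoms form a ring of five atoms.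

No structure was relaxed in a solvent: each number there rests on single points at the gas-phase geometries and is set against the gas phase; energies are electronic, at B3LYP-D3(BJ)/def2-SVP, the barrier counted from the complex of the two partners; 0.5 kcal/mol or less counts as about the same. The calculation gives a barrier of 16.3 kcal/mol in the gas phase for this step. In acetonitrile the conductor-like model lowers the barrier by 0.6 kcal/mol and SMD lowers it by 1.2 kcal/mol. The amide group on C6 stays intact through the step. In toluene the conductor-like model lowers the barrier by 0.3 kcal/mol and SMD lowers it by 0.7 kcal/mol: the first counts as about the same as in the gas phase. The isopropyl group on C3 stays intact as well. Acetonitrile and toluene leave the barrier about where the other does, 0.3 kcal/mol apart, both in the conductor-like model. The charges are IAO charges. The labelled atoms are the isopropyl-bearing carbon C3, the sulfur S5 and the oxygen O4 of the chain, with the amide-bearing carbon C6 and the methylene carbon C8 of the other reactant; at them C3-C6 and O4-C8 form, and C3-S5 and C6-C8 each drop to a single bond. At the transition state the labelled atoms bear 0.51 e less charge, signs aside, than at the reactant end of the path. Of every 100 steps computed alike whose labelled atoms bear over 0.10 e less charge, signs aside, at the transition state, acetonitrile in the conductor-like model lowers the barrier in 31, leaves it about the same in 36 and raises it in 33: this step is one of the 31 with the lower barrier; in SMD acetonitrile lowers this step's barrier. The def2-SVP basis is too small for the bonds of oxidised sulfur. B3LYP-D3(BJ)/def2-SVP puts this step's gas-phase barrier too low: on the same geometries ωB97M-V/def2-TZVP gives 24.0 kcal/mol.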